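How far apart do this step's barriers stand at two levels of theory, and what do I allow for on a next step of its kind?

Let us start with the groups on the reacting atoms, as drawn: `[H]/N=C(\N)[CH:6]([C-:1]=[NH2+:8])[C:2](=C)O>>[H]/N=C(N)/[CH:6]=[C:1](\[C:2](=C)O)[NH2:8]`. This step is classed by the bonds that change in it: a carbon-carbon bond forms, a carbon-carbon bond breaks, a carbon-carbon single bond becomes a double bond and a carbon-nitrogen double bond becomes a single bond; the other members are steps that start from one molecule, taken from a public data set and computed anew, that share this pattern. Of a structure only the changing bonds, and which of them have an atom in common, decide on membership; 10 non-hydrogen atoms is the largest member's size.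

The reactant is one open-chain molecule. C6 has one hydrogen and three carbon neighbours: C1, C2 and the carbon of a group that bears an imine nitrogen and an amino nitrogen. C1 has no hydrogen, bears a formal negative charge and is joined by a double bond to N8. N8 carries two hydrogens and a formal positive charge. C2 bears a hydroxyl group and a methylene end joined by a double bond: an enol unit. In the step this enol unit passes from C6 to C1: C2-C6 breaks and C2-C1 forms. At the saddle point C1, C2 and C6 form a three-membered ring, with N8 outside it. C1-N8 drops to a single bond and C1-C6 rises to a double bond. In the product C1 is an uncharged carbon bearing the enol unit and the amino group of N8.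

On geometries from B3LYP-D3(BJ)/def2-SVP throughout: electronic energies in the gas phase, with barriers from the minimum at the reactant end of the path. 46.2 kcal/mol at B3LYP-D3(BJ)/def2-SVP, 45.8 kcal/mol at ωB97M-V/def2-TZVP: this step's barrier moves by -0.4 kcal/mol between the two. Its class, 137 steps computed alike, has a median of +3.5 kcal/mol for that change, with eight of ten from +1.8 kcal/mol to +5.4 kcal/mol: this step lies under the lower end of that span. The barrier at ωB97M-V/def2-TZVP of a next step computed alike is estimated by its barrier at B3LYP-D3(BJ)/def2-SVP with the class's median added, give or take 1.9 kcal/mol: in the class itself that held for eight of ten or more of the steps. On this step itself the barrier at B3LYP-D3(BJ)/def2-SVP lies 0.4 kcal/mol from the one at ωB97M-V/def2-TZVP; the median added brings it to 49.7 kcal/mol, 3.9 kcal/mol away: outside the allowance; on this step the median added makes the miss larger, not smaller. This step is itself among the 137 steps counted.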